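How high is the barrier of this step, and how much does that number depend on the level of theory?

Take the step as drawn, `CCC[C@H:4](C(C)C)[C:6](=O)[CH:1]=[N+:2]=[N-:3]>>CCC[C@H:4](C(C)C)[CH:1]=[C:6]=O.[N:2]#[N:3]`, and start with the bonds. C4-C1 forms, while C4-C6 and C1-N2 break. So the carbon C4, with its propyl group, its isopropyl group and its hydrogen, leaves the carbonyl carbon C6 and ends up on C1, and the two nitrogen atoms depart as a molecule of their own. C6-C1 rises to a double bond, and C6 keeps its oxygen. N2-N3 is drawn as a triple bond in the departing molecule. The step drawn here, read from left to right, is a Wolff rearrangement.

The saddle point and the minima on both sides were optimised at B3LYP-D3(BJ)/def2-SVP, and every other level here is a single point on those geometries. That leaves two open questions. How far does the barrier differ from one level to the next? And how far does the reaction energy differ? What follows is electronic energy at B3LYP-D3(BJ)/def2-SVP in the gas phase wherever nothing else is named, with each barrier counted from the reactant at its lowest located minimum.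

Take the shifts before the barriers themselves. The first single point brings in another functional and another basis set at once: set against B3LYP-D3(BJ)/def2-SVP, M06-2X/def2-TZVP//B3LYP-D3(BJ)/def2-SVP lowers the barrier, counted from the reactant at its lowest located minimum, by 6.2 kcal/mol, both in electronic energy in the gas phase. Three levels remain, and they share a functional and differ in basis set. The one that keeps the basis set of the geometry's own level comes next: set against B3LYP-D3(BJ)/def2-SVP, ωB97X-D/def2-SVP//B3LYP-D3(BJ)/def2-SVP raises the barrier, counted from the reactant at its lowest located minimum, by 1.2 kcal/mol, both in electronic energy in the gas phase. The second of the three takes its basis set from the same family: set against B3LYP-D3(BJ)/def2-SVP, ωB97X-D/def2-TZVP//B3LYP-D3(BJ)/def2-SVP lowers the barrier, counted from the reactant at its lowest located minimum, by 4.6 kcal/mol, both in electronic energy in the gas phase. The third carries a basis set from another family: set against B3LYP-D3(BJ)/def2-SVP, ωB97X-D/6-311+G(d,p)//B3LYP-D3(BJ)/def2-SVP lowers the barrier, counted from the reactant at its lowest located minimum, by 5.3 kcal/mol, both in electronic energy in the gas phase.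

Now the barriers, in the same order of levels. The reference for all of those shifts is a 41.9 kcal/mol barrier in electronic energy above the reactant at its lowest located minimum at B3LYP-D3(BJ)/def2-SVP in the gas phase. The first single point gives the step a 35.6 kcal/mol barrier in electronic energy above the reactant at its lowest located minimum at M06-2X/def2-TZVP//B3LYP-D3(BJ)/def2-SVP in the gas phase. With the basis set of the geometry's own level, the saddle point stands at a 43.1 kcal/mol barrier in electronic energy above the reactant at its lowest located minimum at ωB97X-D/def2-SVP//B3LYP-D3(BJ)/def2-SVP in the gas phase. The second of the three levels that share a functional has a 37.2 kcal/mol barrier in electronic energy above the reactant at its lowest located minimum at ωB97X-D/def2-TZVP//B3LYP-D3(BJ)/def2-SVP in the gas phase. The third has a 36.6 kcal/mol barrier in electronic energy above the reactant at its lowest located minimum at ωB97X-D/6-311+G(d,p)//B3LYP-D3(BJ)/def2-SVP in the gas phase.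

The second question concerns the two ends of the step: on one side the reactant, on the other the molecule with C1 doubly bonded to C6 and, apart from it, the nitrogen molecule. At the geometry's own level the calculation arrives at a reaction energy of -21.7 kcal/mol in electronic energy between the separate, relaxed molecules of the two sides at B3LYP-D3(BJ)/def2-SVP in the gas phase. The first single point has a reaction energy of -32.9 kcal/mol in electronic energy between the separate, relaxed molecules of the two sides at M06-2X/def2-TZVP//B3LYP-D3(BJ)/def2-SVP in the gas phase. The level that keeps the basis set of the geometry comes to a reaction energy of -25.2 kcal/mol in electronic energy between the separate, relaxed molecules of the two sides at ωB97X-D/def2-SVP//B3LYP-D3(BJ)/def2-SVP in the gas phase. Its partner from the same family of basis sets has a reaction energy of -31.6 kcal/mol in electronic energy between the separate, relaxed molecules of the two sides at ωB97X-D/def2-TZVP//B3LYP-D3(BJ)/def2-SVP in the gas phase. The level with the basis set from the other family closes the list with a reaction energy of -31.3 kcal/mol in electronic energy between the separate, relaxed molecules of the two sides at ωB97X-D/6-311+G(d,p)//B3LYP-D3(BJ)/def2-SVP in the gas phase.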